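A: Look at the reactant as drawn, `Oc1ccc(/[CH:2]=[CH:4]/[O:6][CH2:7][CH:5]=[CH2:8])cc1`. C2 carries a benzene ring with a hydroxyl group opposite the point of attachment. C2 is double-bonded to C4, C4 is bonded to O6, and O6 holds an allyl group through the methylene C7, which leads on to C5 and the terminal C8.

B: And the product?

A: `Oc1ccc([C@@H:2]([CH2:8][CH:5]=[CH2:7])[CH:4]=[O:6])cc1`. C2 is now a stereocentre bearing the aryl ring, the aldehyde carbon C4 and the allyl chain.

B: Then name the bond changes.

A: C2-C8 forms and O6-C7 breaks. C4-O6 rises to a double bond, and so does C7-C5. C2-C4 drops to a single bond, as does C5-C8. At the transition state the reacting atoms form a ring of six atoms, in the boat shape.

B: What did someone with only the structures make of it?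

A: The forecaster reasoned that the oxygen could support positive character at C7 (probably a mistake, as the oxygen is leaving C7 and such support would come from the allyl double bond) and that the carbon-oxygen bond was the weaker one. It reasoned that the aryl group would stabilise radical or partial charge at C2. The cleavage was therefore expected to come ahead of carbon-carbon bond formation.

B: And the position of the transition state?

A: The forecaster judged the reaction strongly exothermic, since a carbonyl would replace a carbon-carbon double bond. An early transition state was expected from that.

B: The height and the course?

A: The forecaster thought that the boat would cost extra over a chair and that the aryl group would give some of it back. It pictured a single transition state, with no intermediate expected.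

B: Then walk the path. Conventions, please.

A: For the energies, what follows is electronic energy at B3LYP-D3(BJ)/def2-SVP in the gas phase wherever nothing else is named, with each barrier counted from the minimum at the reactant end of the path. For the bonds, charges are IAO charges and bond orders are Wiberg bond orders in the IAO basis.

B: Where do C2 and C8 stand, and what of the ether linkage, near the start of the stretch?

A: In the calculation, at 3% of the stretch of the path in which the bonds change the electronic energy at B3LYP-D3(BJ)/def2-SVP in the gas phase is 16.6 kcal/mol above the minimum at the reactant end of the path, with C2-C8 at 2.74 Å (bond order 0.03), O6-C7 at 1.53 Å (0.84).

B: Where does the top come?

A: The optimised saddle point stands at a barrier of 28.9 kcal/mol in electronic energy above the minimum at the reactant end of the path at B3LYP-D3(BJ)/def2-SVP in the gas phase. On the same geometry, the second level gives a barrier of 35.5 kcal/mol in electronic energy above the minimum at the reactant end of the path at ωB97M-V/def2-TZVP//B3LYP-D3(BJ)/def2-SVP in the gas phase.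

B: How does that sit with the estimate?

A: On the height, the blind forecast of 36.0 kcal/mol for the barrier in electronic energy above the minimum at the reactant end of the path at B3LYP-D3(BJ)/def2-SVP in the gas phase was 7.1 kcal/mol too high.

B: And its place on the path?

A: The transition state comes at 37% of the stretch of the path in which the bonds change. The blind forecast that the transition state would be early does not hold: judged by how far the bond changes have come, the transition state is central.

B: Now look beyond the top, at the same two distances.

A: On the product side, at 74% of the stretch of the path in which the bonds change the electronic energy at B3LYP-D3(BJ)/def2-SVP in the gas phase is 17.2 kcal/mol above the minimum at the reactant end of the path, with C2-C8 at 2.01 Å (bond order 0.68), O6-C7 at 2.41 Å (0.06).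

B: Which of the two bonds moves when?

A: The computed midpoints speak to that: O6-C7 is half changed at 30% of the stretch of the path in which the bonds change, and C2-C8 is half changed at 59% of that stretch. As for the sequence, the blind forecast that O6-C7 would change before C2-C8 along the path holds: along the path C2-C8 lags behind O6-C7.

B: Is there any pause between them?

A: Regarding the course of the path, the forecast that the path would run in one stage holds: along the path the bonds change in one stage.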